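`C/[N+:4]([CH2-:7])=[CH:1]\C#N.C[C:8]#[C:2]C#N`

Do the bonds C1-C8 and C7-C2 have to be made, and does any bond have to be broken, in `C/[N+:4]([CH2-:7])=[CH:1]\C#N.C[C:8]#[C:2]C#N>>C[N:4]1[CH2:7][C:2](C#N)=[C:8](C)[C@@H:1]1C#N`?

The step drawn here, read from left to right, is a 1,3-dipolar cycloaddition of an azomethine ylide to an alkyne.

Both bonds are new on the product side, and no bond is gone altogether. C8-C2 is a triple bond in the alkyne and a double bond in the product. The double bond from the nitrogen of the ylide to its cyano-bearing carbon is a single bond in the product.

What are the two molecules on the left? In the ylide, N4 has a formal positive charge and carries a methyl group. It stands between C7, a methylene end with a formal negative charge, and C1, which carries one hydrogen and a cyano group. In the alkyne, C8 carries a methyl group and C2 carries a cyano group.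

Which partners meet? C1-C8 joins the cyano-bearing carbon of the ylide to the methyl-bearing carbon of the alkyne. C7-C2 joins the methylene end to the cyano-bearing carbon of the alkyne.

What stands on the right? The product is one neutral molecule, a five-membered ring with one nitrogen. C1 is a stereocentre there, drawn with one configuration.

Each reaction energy is taken between the separate, relaxed molecules of the two sides; both levels are run on one set of geometries, from B3LYP-D3(BJ)/def2-SVP; all energies are electronic energies in the gas phase. This step's reaction energy is -62.7 kcal/mol at B3LYP/def2-SVP and -70.1 kcal/mol at B3LYP-D3(BJ)/def2-SVP; that is a shift of -7.4 kcal/mol. Over 482 counted steps of this class, the median shift is -7.4 kcal/mol, with eight of ten between -9.2 kcal/mol and -6.0 kcal/mol; this step, one of those counted, lies inside that span. As to a further step of the class, the reaction energy at B3LYP-D3(BJ)/def2-SVP is estimated as the one at B3LYP/def2-SVP less 7.4 kcal/mol, with a margin of 1.8 kcal/mol, as far as that span reaches from the median; the margin is on the shift between the two levels alone, not on how accurate either level is. On this step -62.7 kcal/mol less 7.4 kcal/mol gives -70.1 kcal/mol, which is the value computed at B3LYP-D3(BJ)/def2-SVP to the tenth.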